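Which bonds have to be made and broken in `C1CC1[N+:5](=[CH2:7])[O-:1].FC(F)(F)[C:2]#[CH:8]>>FC(F)(F)[C:2]1=[CH:8][CH2:7][N:5](C2CC2)[O:1]1`? Two new bonds form: C7-C8 and O1-C2. C7-N5 drops to a single bond, and C8-C2 drops to a double bond. N5-O1 is a single bond as drawn on both sides.

What does each partner offer to these changes? The nitrone carries a cyclopropyl ring on N5. N5 bears the formal positive charge, O1 bears the formal negative charge, and C7 is a methylene end double-bonded to N5. The reacting chain of the nitrone therefore spans three atoms, with O1 at one end and C7 at the other. The second partner is a terminal alkyne: C8 holds a hydrogen, C2 holds the trifluoromethyl group, and these two carbons are triple-bonded.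

Which end meets which? As drawn, O1 joins C2 and C7 joins C8. The trifluoromethyl group therefore ends up on the carbon bonded to oxygen. C8 keeps its hydrogen, and C7 keeps its two hydrogens as a methylene group in the new ring.

What does the product look like? It holds a five-membered ring that runs from O1 to C2, on to C8, C7 and N5, and back to O1. The one double bond of this ring is C8-C2. N5 and O1 bear no formal charge any more. The three-membered ring remains on N5, outside the new ring, and none of its bonds changes.

What lies between the two sides? One saddle point links them, and C7-C8 and O1-C2 both form in the same step. At that saddle point the reacting atoms form a ring of five atoms: O1, C2, C8, C7 and N5.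

Each number in a solvent rests on single points at the gas-phase geometries, in electronic energy at B3LYP-D3(BJ)/def2-SVP, and is set against the gas phase; the barrier is counted from the complex of the two partners; up to 0.5 kcal/mol counts as about the same. The calculation gives a barrier of 9.7 kcal/mol in the gas phase.

The conductor-like model raises the barrier by 1.0 kcal/mol in acetonitrile and raises it by 0.6 kcal/mol in toluene. SMD raises the barrier by 0.5 kcal/mol in acetonitrile and raises it by 0.2 kcal/mol in toluene: both count as about the same as in the gas phase. Which of the two continuum models is used, the conductor-like one or SMD, moves the barrier by no more than 0.5 kcal/mol for either solvent.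

Charges are IAO charges. The labelled atoms are O1, N5 and C7 of the nitrone and C2 and C8 of the alkyne; at them C7-C8 and O1-C2 form, C7-N5 drops to a single bond and C8-C2 drops to a double bond. Signs aside, the labelled atoms bear 0.20 e less charge at the transition state than at the reactant end of the path. Of every 100 steps computed alike whose labelled atoms bear over 0.10 e less charge, signs aside, at the transition state, acetonitrile in the conductor-like model lowers the barrier in 31, leaves it about the same in 36 and raises it in 33: this step is one of the 33 with the higher barrier; in SMD acetonitrile leaves this step's barrier about the same.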